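Two features of the structures as drawn open this case. In `C[C:3](C)=[C:7](N)O`, C3 carries two methyl groups, and C7, its partner across the carbon-carbon double bond, carries an amino group and a hydroxyl group. In `C=[CH:1][O:6]C`, C1 carries the methoxy oxygen O6 and is doubly bonded to a methylene end. The reaction as drawn is `C[C:3](C)=[C:7](N)O.C=[CH:1][O:6]C>>C=[CH:1][C:3](C)(C)[C:7](N)(O)[O:6]C`.

Reading the two sides against each other, C1-C3 forms and O6-C7 forms, while C1-O6 breaks and C7-C3 drops to a single bond. The methoxy group has thus moved from C1 to C7. C1 keeps its double bond to the methylene end and is now joined to C3, which keeps both methyl groups. C7 ends up with the amino group, the hydroxyl group and the methoxy oxygen around it. The reacting atoms C1, C3, C7 and O6 form a ring of four atoms at the transition state.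

What can be expected from these structures alone? The forecaster reasoned that a closed four-membered arrangement of this kind is thermally disfavoured. It also reasoned that the vinylic carbon-oxygen bond to be cleaved is strong. It concluded that the barrier would stand above ordinary pericyclic values.

For the sequence, the forecaster looked to the substituents. The forecaster reasoned that C3 should be strongly electron-rich and should start the process by bonding to C1. It expected positive character to build at C7 as that bond formed. It expected the amino and hydroxyl groups to stabilize this positive character, and it expected the two methyl groups on C3 to reinforce the same order. The forecaster reasoned that O6 would swing from C1 toward C7 only then. It pictured a path running in two stages through one saddle point. It expected the loss of conjugation and the strong bond broken to put the transition state around the middle of the path.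

The path itself comes next, followed from the reactant end onward. Energies are given in electronic energy at B3LYP-D3(BJ)/def2-SVP in the gas phase, unless something else is named, and a barrier is counted from the complex of the two partners. By bond order is meant the Wiberg bond order in the IAO basis, by charge the IAO charge.

Three bonds are the ones to watch in the molecule: the new contact between C1 and C3, the new contact between O6 and C7, and the old link between C1 and O6. At 25% of the stretch of the path in which the bonds change the electronic energy at B3LYP-D3(BJ)/def2-SVP in the gas phase is 37.7 kcal/mol above the complex of the two partners, with C1-C3 at 1.86 Å (bond order 0.51), O6-C7 at 2.47 Å (0.03), C1-O6 at 1.43 Å (0.91).

Where, then, does the saddle point stand on this path? The transition state lies at 46% of the stretch of the path in which the bonds change. And how high does the energy stand there? The calculation arrives at a 45.5 kcal/mol barrier in electronic energy above the complex of the two partners at B3LYP-D3(BJ)/def2-SVP in the gas phase. Beside it stands a 45.1 kcal/mol barrier in electronic energy above the complex of the two partners at ωB97M-V/def2-TZVP//B3LYP-D3(BJ)/def2-SVP in the gas phase. On the height of the saddle point, the blind forecast of 50.0 kcal/mol for the barrier in electronic energy above the complex of the two partners at B3LYP-D3(BJ)/def2-SVP in the gas phase came out 4.5 kcal/mol too high. The blind forecast that the transition state would be central holds: judged by how far the bond changes have come, the transition state is central.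

The same three bonds deserve a second look just past the saddle point, where the reader can compare each of them with its earlier values. At 50% of the stretch of the path in which the bonds change the electronic energy at B3LYP-D3(BJ)/def2-SVP in the gas phase is 44.6 kcal/mol above the complex of the two partners, with C1-C3 at 1.57 Å (bond order 0.90), O6-C7 at 2.23 Å (0.17), C1-O6 at 1.76 Å (0.46). The point at 50% of that stretch is not the path's end: its energy stands 62.0 kcal/mol above the minimum at the product end of the path. The step as a whole has a reaction energy of -17.4 kcal/mol in electronic energy between the minima at the two ends of the path at B3LYP-D3(BJ)/def2-SVP in the gas phase.

Do the bonds change together or one after the other? C1-C3 reaches half of its change at 24% of the stretch of the path in which the bonds change; C1-O6 reaches half of its change at 48% of that stretch; O6-C7 reaches half of its change at 77% of that stretch. Along the path C1-O6 lags behind C1-C3, and along the path C1-O6 changes before O6-C7. The blind forecast that C1-C3 would change before O6-C7 along the path holds: along the path C1-C3 changes before O6-C7. For the shape of the profile, the forecast that the path would run in two stages does not hold: the path has a single stage.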